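The ring of atoms in which the bonds change in `COc1ccc([CH:8]=[N+:7]=[N-:2])cc1.C[C:9]#[CH:5]>>COc1ccc([C@H:8]2[N:7]=[N:2][C:9](C)=[CH:5]2)cc1` has five members at the saddle point: C8, N7 and N2 of the diazo unit, and C5 and C9 of propyne. The diazo unit is a chain of three atoms. C8 carries one hydrogen and a phenyl ring with a methoxy group in the para position, N7 in the middle bears the formal positive charge, and N2 at the end bears the formal negative charge. Propyne brings two carbons joined by a triple bond: C5 is the terminal carbon with its hydrogen, and C9 carries the methyl group. The two ends of the chain, C8 and N2, are the atoms that reach the alkyne, and the drawn product tells which end goes where. C8 is bonded to C5, and N2 is bonded to C9. So two bonds form, C8-C5 and N2-C9, in the same step. Both nitrogen atoms stay in the product, bonded to each other. Reading around the product ring gives five atoms: C8, N7, N2, C9 and C5. The formal charges of the diazo unit are gone in the product as drawn. C8 has four different neighbours there, the phenyl ring, hydrogen, N7 and C5, and it is a stereocentre, drawn with one configuration. The methyl group on C9 and the phenyl ring on C8 stand outside the product ring as substituents. What remains is the height of this saddle point.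

Each number in a solvent rests on single points at the gas-phase geometries, in electronic energy at B3LYP-D3(BJ)/def2-SVP, and is set against the gas phase; the barrier is counted from the complex of the two partners; up to 0.5 kcal/mol counts as about the same. For this saddle point the calculation gives a barrier of 18.4 kcal/mol in the gas phase. In the conductor-like model acetonitrile raises the barrier by 0.5 kcal/mol and toluene raises it by 0.3 kcal/mol: both count as about the same as in the gas phase. In SMD acetonitrile raises the barrier by 0.2 kcal/mol and toluene leaves it unchanged to the tenth of a kcal/mol: both count as about the same as in the gas phase. For each solvent the two continuum models, the conductor-like one and SMD, give barriers within 0.5 kcal/mol of each other. By charge is meant the IAO charge. The labelled atoms are C8, N7 and N2 of the diazo unit and C5 and C9 of propyne: C8-C5 and N2-C9 form, C8-N7 drops to a single bond, C5-C9 is a triple bond in propyne and a double bond in the product, and N7-N2 is drawn as a double bond on both sides. Signs aside, the labelled atoms bear 0.21 e less charge at the transition state than at the reactant end of the path. Of every 100 steps computed alike whose labelled atoms bear over 0.10 e less charge, signs aside, at the transition state, acetonitrile in the conductor-like model lowers the barrier in 31, leaves it about the same in 36 and raises it in 33: this step is one of the 36 with about the same barrier; in SMD acetonitrile leaves this step's barrier about the same.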